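A: Seeing `CC(=O)OC[C:7](COC/[CH:3]=[CH:1]/[CH:5]=[CH2:9])=[CH2:8]>>CC(=O)OC[C@:7]12COC[C@@H:3]1[CH:1]=[CH:5][CH2:9][CH2:8]2`, one thinks at once of a diene tied to a dienophile by a methylene, an oxygen and a methylene. As drawn, from left to right, this step is an intramolecular Diels-Alder reaction.

B: Which atoms carry which role in the drawing?

A: The diene is the chain C3, C1, C5, C9, and the dienophile is the pair C7 and C8. C7 also bears a methylene that holds the ester group, and C8 is a bare methylene end.

B: What has to happen to the bonds?

A: Two bonds form, and C3-C7 and C9-C8 are the new ones. C5-C1 rises to a double bond, while C9-C5, C1-C3 and C8-C7 each drop to a single bond. The product has a five-membered ring that holds the oxygen, fused to a six-membered carbon ring. At the saddle point the ring fusion is trans.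

B: Reason as if blind, then. What barrier comes out of the structures alone?

A: The forecaster reasoned that neither partner carried an activating group and that nothing would polarise the pair. It expected the link between the partners to help only in part. The forecaster expected the short tether to resist the trans approach, which should push the barrier up further.

B: And the two forming bonds? What would the structures suggest for them?

A: The forecaster thought they would be unequal. It reasoned that C7 would become a quaternary carbon and that the tether would pull C3 toward it at a poor angle. Such a tethered bond should be the longer of the two, so C9-C8 between the unencumbered ends should be the shorter.

B: Where would that put the transition state on the path?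

A: The forecaster concluded that neither bond would be close to its product length and that the transition state would be central.

B: Now the calculation. What does the saddle point look like?

A: The structure has a single imaginary frequency of 451i cm-1. C9-C8 makes up 63% of the stretching of the two forming bonds in the imaginary mode, and C3-C7 makes up 37% of the stretching of the two forming bonds in the imaginary mode.

B: Take the bond between the two methylene ends. How long is it?

A: The optimised structure has C9-C8 measuring 2.28 Å at the transition state. The forecast of 2.15 Å for C9-C8 is 0.13 Å shorter than the calculated value and counts as a hit.

B: And the tether side?

A: There the saddle point shows C3-C7 measuring 2.22 Å. The forecast of 2.35 Å for C3-C7 is 0.13 Å longer than the calculated value and counts as a hit. Set side by side, C9-C8 at the transition state, 2.28 Å, is longer than C3-C7, 2.22 Å. The blind forecast that C9-C8 would be the shorter of the two does not hold. For scale, the path ends with C9-C8 measuring 1.55 Å at the product end of the path and C3-C7 measuring 1.55 Å. For the next question, by bond order is meant the Wiberg bond order in the IAO basis, by charge the IAO charge, at B3LYP-D3(BJ)/def2-SVP.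

B: What do those bond orders say about the two new bonds?

A: The saddle point carries C9-C8 with a bond order of 0.37 at the transition state and C3-C7 with a bond order of 0.32. C9-C8 stands at 37% of its change in bond order, and C3-C7 stands at 33% of its change in bond order. At the transition state, C9-C8 and C3-C7 are about equally far along, with a synchronicity of 0.94 at the transition state.

B: And the bonds already present in the diene and the dienophile?

A: The diene chain stands with C5-C1 with a bond order of 1.37 at the transition state, C9-C5 with a bond order of 1.52 and C1-C3 with a bond order of 1.48. The dienophile has C8-C7 with a bond order of 1.50.

B: So where on the path does that leave the transition state?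

A: On average the two forming bonds stand at 35% of their change in bond order. The blind forecast that the transition state would be central does not hold: this is an early transition state. Along the path the bonds change in one stage.

B: What does the energy side look like, from end to end?

A: The level is M06-2X/def2-TZVP//B3LYP-D3(BJ)/def2-SVP in the gas phase and the energies are given in free energy (low modes after Grimme, 1 M), unless something else is named; a barrier is counted from the reactant at its lowest located minimum. For the whole step, the balance is a reaction energy of -26.0 kcal/mol in free energy (low modes after Grimme, 1 M) between the separate, relaxed molecules of the two sides at M06-2X/def2-TZVP//B3LYP-D3(BJ)/def2-SVP in the gas phase.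

B: And how high is the climb to the saddle point?

A: Keeping the structures of the saddle point and of the minima on both sides as B3LYP-D3(BJ)/def2-SVP gave them, the barrier in free energy (low modes after Grimme, 1 M) above the reactant at its lowest located minimum in the gas phase is 23.8 kcal/mol at B3LYP-D3(BJ)/def2-SVP, 26.0 kcal/mol at M06-2X/6-31G(d), 21.4 kcal/mol at PBE0-D3(BJ)/def2-SVP, 27.6 kcal/mol at ωB97M-V/def2-TZVP and 27.6 kcal/mol at M06-2X/def2-TZVP. The blind forecast of 29.0 kcal/mol for the barrier in free energy (low modes after Grimme, 1 M) above the reactant at its lowest located minimum at M06-2X/def2-TZVP//B3LYP-D3(BJ)/def2-SVP in the gas phase lies 1.4 kcal/mol over the calculated value and counts as a hit.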